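`C[c:3]1[n:1][n:2][n:7](-c2ccc(F)cc2)[n:6]1`

Which other quantity moves along with the barrier when the group on N7 of a tetrazole is changed?

All five members undergo one and the same step, written for the 4-fluorophenyl member as `C[c:3]1[n:1][n:2][n:7](-c2ccc(F)cc2)[n:6]1>>C[C:3]#[N+:6][N-:7]c1ccc(F)cc1.[N:1]#[N:2]`. The reactant `C[c:3]1[n:1][n:2][n:7](-c2ccc(F)cc2)[n:6]1` is a five-membered ring of one carbon and four nitrogens. Going round the ring, C3 is joined to N1, N1 to N2, N2 to N7, N7 to N6, and N6 back to C3. C3 bears a methyl group, and N7 bears the six-membered ring that varies. Two bonds of the five-membered ring break, C3-N1 and N7-N2, and they belong to the same step. N1 and N2 leave as a molecule of nitrogen, `N#N`, with a triple bond between them. The chain of C3, N6 and N7 remains, with the methyl group at one end and the six-membered ring at the other: `C[C:3]#[N+:6][N-:7]c1ccc(F)cc1`, drawn with a triple bond between C3 and N6. Reading the drawing, no two atoms that stand apart in the reactant end up bonded to each other.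

What differs between the members, and where does it sit? Everything in the five-membered ring and the methyl group is common to all of them. The group on N7 alone varies, and it is 4-fluorophenyl, 3,5-difluorophenyl, 4-pyridyl, pentafluorophenyl or 4-chlorophenyl. It stands directly on N7, an atom of one of the two breaking bonds, while N6 lies between N7 and C3. The change is therefore close to one breaking bond, and the other breaking bond is reached through the ring.

How do the drawn groups sort themselves? Three kinds can be told apart. In the 4-fluorophenyl member and in the 4-chlorophenyl member `C[c:3]1[n:1][n:2][n:7](-c2ccc(Cl)cc2)[n:6]1`, one halogen sits on the ring carbon opposite the carbon attached to N7. In these two the halogen is the sole difference. In the 3,5-difluorophenyl member `C[c:3]1[n:1][n:2][n:7](-c2cc(F)cc(F)c2)[n:6]1` and the pentafluorophenyl member `C[c:3]1[n:1][n:2][n:7](-c2c(F)c(F)c(F)c(F)c2F)[n:6]1`, the fluorines sit elsewhere as well: the first has two of them, each one carbon away from the carbons next to the attachment point, and the second has fluorine on every ring carbon apart from the attachment point itself. The 4-pyridyl member `C[c:3]1[n:1][n:2][n:7](-c2ccncc2)[n:6]1` has no halogen at all, and a ring nitrogen takes the place opposite the carbon attached to N7.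

These kinds set three plain questions. Does swapping fluorine for chlorine at the same ring place alter the barrier? Does the number of fluorines on the ring alter it? And where does a ring nitrogen stand among the halogen-bearing groups?

Energies are needed now. What follows is electronic energy at ωB97M-V/def2-TZVP on geometries from B3LYP-D3(BJ)/def2-SVP in the gas phase wherever nothing else is named, with each barrier counted from the minimum at the reactant end of the path. How high is the climb for each group on N7? In rising order of the barrier in electronic energy above the minimum at the reactant end of the path at ωB97M-V/def2-TZVP//B3LYP-D3(BJ)/def2-SVP in the gas phase: the pentafluorophenyl member, 40.6 kcal/mol; the 3,5-difluorophenyl member, 44.9 kcal/mol, and the 4-pyridyl member, 44.9 kcal/mol, about the same; the 4-chlorophenyl member, 46.3 kcal/mol, and the 4-fluorophenyl member, 46.8 kcal/mol, about the same. Across the five, the calculation gives a range of 6.2 kcal/mol between the lowest and the highest value of the barrier in electronic energy above the minimum at the reactant end of the path at ωB97M-V/def2-TZVP//B3LYP-D3(BJ)/def2-SVP in the gas phase in the series. What spread do the energies of the structure-finding method give on their own? There the series shows a range of 6.6 kcal/mol between the lowest and the highest value of the barrier in electronic energy above the minimum at the reactant end of the path at B3LYP-D3(BJ)/def2-SVP in the gas phase in the series.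

What do the structures look like at the top of these barriers? The charges are IAO charges and the bond orders are of Wiberg's kind, in the IAO basis, at B3LYP-D3(BJ)/def2-SVP. The transition state is late in all five members. How far apart are the atoms of the two breaking bonds at that point? The optimised structure has C3-N1 at 1.78 Å and N7-N2 at 2.20 Å at the transition state of the 4-fluorophenyl member, next to C3-N1 at 1.77 Å and N7-N2 at 2.19 Å at the transition state of the 3,5-difluorophenyl member. The calculation finds C3-N1 at 1.77 Å and N7-N2 at 2.19 Å at the transition state of the 4-pyridyl member. Then come C3-N1 at 1.76 Å and N7-N2 at 2.18 Å at the transition state of the pentafluorophenyl member and C3-N1 at 1.78 Å and N7-N2 at 2.19 Å at the transition state of the 4-chlorophenyl member.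

Charge is the next thing to ask about. As drawn, the reactant has no formal charges, and the product has a formal plus on N6 and a formal minus on N7. What do C3 and N7 hold on the way there? For C3 there is 0.12 e on C3 at the transition state of the 4-fluorophenyl member, beside 0.14 e on C3 at the transition state of the 3,5-difluorophenyl member. Next stands 0.14 e on C3 at the transition state of the 4-pyridyl member, and then 0.15 e on C3 at the transition state of the pentafluorophenyl member and 0.13 e on C3 at the transition state of the 4-chlorophenyl member. At the nitrogen that keeps the group, the calculation has -0.18 e on N7 at the transition state of the 4-fluorophenyl member, and also -0.18 e on N7 at the transition state of the pentafluorophenyl member. And the departing pair? The two atoms hold -0.04 e on N2 at the transition state of the 4-fluorophenyl member, with -0.05 e on N1. In the member with five fluorines the pair holds -0.02 e on N2 at the transition state of the pentafluorophenyl member, with -0.04 e on N1.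

One quantity remains, and it belongs to the two ends of the path: the energy between the tetrazole and the products of the step. How does each group on N7 place that end of the path? In rising order of the reaction energy in electronic energy between the minima at the two ends of the path at ωB97M-V/def2-TZVP//B3LYP-D3(BJ)/def2-SVP in the gas phase: the pentafluorophenyl member, 13.2 kcal/mol; the 4-pyridyl member, 17.4 kcal/mol, and the 3,5-difluorophenyl member, 17.7 kcal/mol, about the same; the 4-chlorophenyl member, 19.8 kcal/mol; the 4-fluorophenyl member, 21.1 kcal/mol.

Does the reaction energy go along with the barrier here?

Among the five members, in every pair that differs in both, the lower barrier in electronic energy above the minimum at the reactant end of the path at ωB97M-V/def2-TZVP//B3LYP-D3(BJ)/def2-SVP in the gas phase goes with the lower reaction energy between the minima at the two ends of the path.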